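How high is the barrier for this step, and which of its numbers do I quote?

Begin with the drawing: `CCS[C@@H]1C[C@:9]2(C(=O)OC)[CH:5]=[CH:2][C@H:4]1[O:1][C:8]2=O>>CCS[C@@H]1C[C:9](C(=O)OC)=[CH:5][CH:2]=[CH:4]1.O=[C:8]=[O:1]`. C9 carries the ester group and is bonded to C8, the carbonyl carbon of the bridge. C8 also holds O1, and O1 links the bridge to C4. C4 stands next to the ring carbon that bears the ethylthio group, and between C4 and C9 runs the C5-C2 double bond.

The step drawn here, read from left to right, is a retro-Diels-Alder loss of carbon dioxide from the bicyclic adduct of a 2-pyrone and an alkene.

Reading the two sides against each other, you can see two bonds break, C9-C8 and C4-O1. C9-C5 and C2-C4 each rise to a double bond, C5-C2 drops to a single bond, and O1-C8 rises to a double bond in the departing carbon dioxide.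

What might you estimate from the structures alone? The forecaster reasoned that the ester group on C9 would conjugate with the developing pi system in the s-cis transition state. The forecaster expected this to stabilise the transition state. The forecaster concluded that this loss of carbon dioxide should need strong heating but no extreme conditions. The forecaster also expected a clearly downhill electronic energy, with two sigma bonds traded for the strong carbonyls of carbon dioxide and a diene conjugated with the ester.

Now we need a convention for the count: barriers are counted from the reactant at its lowest located minimum; unless something else is named they are given in electronic energy, in the gas phase, at ωB97M-V/def2-TZVP//B3LYP-D3(BJ)/def2-SVP.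

On that footing, the calculation gives a 34.6 kcal/mol barrier in electronic energy above the reactant at its lowest located minimum at ωB97M-V/def2-TZVP//B3LYP-D3(BJ)/def2-SVP in the gas phase. The blind forecast of 29.0 kcal/mol for the barrier in electronic energy above the reactant at its lowest located minimum at ωB97M-V/def2-TZVP//B3LYP-D3(BJ)/def2-SVP in the gas phase lies 5.6 kcal/mol under the calculated value.

Your second question starts here, since one saddle point can carry several numbers. Keep the saddle point and change the kind of energy. Next in line comes a 32.5 kcal/mol barrier in electronic energy with zero-point energy above the reactant at its lowest located minimum at ωB97M-V/def2-TZVP//B3LYP-D3(BJ)/def2-SVP in the gas phase.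

The next quantity is the heat taken up at constant pressure on passing from the reactant to the saddle point.

For this quantity the calculation has a 32.7 kcal/mol barrier in enthalpy above the reactant at its lowest located minimum at ωB97M-V/def2-TZVP//B3LYP-D3(BJ)/def2-SVP in the gas phase. Free energy enters with a 32.8 kcal/mol barrier in free energy (harmonic, 1 atm) above the reactant at its lowest located minimum at ωB97M-V/def2-TZVP//B3LYP-D3(BJ)/def2-SVP in the gas phase, and changing the standard state gives a 32.8 kcal/mol barrier in free energy (harmonic, 1 M) above the reactant at its lowest located minimum at ωB97M-V/def2-TZVP//B3LYP-D3(BJ)/def2-SVP in the gas phase. Treating the low modes differently yields a 32.5 kcal/mol barrier in free energy (low modes after Grimme, 1 atm) above the reactant at its lowest located minimum at ωB97M-V/def2-TZVP//B3LYP-D3(BJ)/def2-SVP in the gas phase, and its companion at the other standard state is a 32.5 kcal/mol barrier in free energy (low modes after Grimme, 1 M) above the reactant at its lowest located minimum at ωB97M-V/def2-TZVP//B3LYP-D3(BJ)/def2-SVP in the gas phase. Going from electronic energy to free energy (low modes after Grimme, 1 M) at B3LYP-D3(BJ)/def2-SVP in the gas phase lowers the barrier, counted from the reactant at its lowest located minimum, by 2.1 kcal/mol.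

The zero can move as well. The path has a starting point of its own, and from there the climb comes out as a 32.8 kcal/mol barrier in electronic energy above the minimum at the reactant end of the path at ωB97M-V/def2-TZVP//B3LYP-D3(BJ)/def2-SVP in the gas phase.

Last, let us see where the step leads.

The path ends with a -13.2 kcal/mol reaction energy in electronic energy between the minima at the two ends of the path at ωB97M-V/def2-TZVP//B3LYP-D3(BJ)/def2-SVP in the gas phase.

The same path shows a -18.9 kcal/mol reaction energy in electronic energy between the minima at the two ends of the path at B3LYP-D3(BJ)/def2-SVP in the gas phase.

The separate molecules give a -8.5 kcal/mol reaction energy in electronic energy between the separate, relaxed molecules of the two sides at ωB97M-V/def2-TZVP//B3LYP-D3(BJ)/def2-SVP in the gas phase.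

The blind forecast of -15.0 kcal/mol for the reaction energy in electronic energy between the separate, relaxed molecules of the two sides at ωB97M-V/def2-TZVP//B3LYP-D3(BJ)/def2-SVP in the gas phase lies 6.5 kcal/mol under the calculated value.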